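In `N#C[C:1]1=[CH:5][C@@H:8]2[CH2:4][CH2:9][C@H:3]1[C:2](C(F)(F)F)=[C:10]2[N+](=O)[O-]>>N#C[c:1]1[cH:3][c:2](C(F)(F)F)[c:10]([N+](=O)[O-])[cH:8][cH:5]1.[CH2:9]=[CH2:4]`, the carbons next to the two bridgeheads carry a cyano, a trifluoromethyl and a nitro group. The step drawn here, read from left to right, is a retro-Diels-Alder loss of an alkene from a bicyclooctadiene to an arene. The reactant `N#C[C:1]1=[CH:5][C@@H:8]2[CH2:4][CH2:9][C@H:3]1[C:2](C(F)(F)F)=[C:10]2[N+](=O)[O-]` is a bicyclic diene whose bridgeheads, C3 and C8, each bear one hydrogen and are linked by three two-carbon bridges. One bridge is the C1-C5 double bond, with the cyano group on C1, which is bonded to C3, and a hydrogen on C5, which is bonded to C8. Another bridge is the C2-C10 double bond, with the trifluoromethyl group on C2, which is bonded to C3, and the nitro group on C10, which is bonded to C8. The remaining bridge consists of the methylene carbons C4 and C9, with C4 bonded to C8 and C9 bonded to C3. Two bonds break, C8-C4 and C3-C9, each a single bond between a bridgehead and a methylene carbon. C9-C4 rises to a double bond, and the two methylene carbons leave as ethene, `C=C`. The six carbons C1, C3, C2, C10, C8 and C5 make up the benzene ring of `N#C[c:1]1[cH:5][cH:8][c:10]([N+](=O)[O-])[c:2](C(F)(F)F)[cH:3]1`. C8-C5, C8-C10, C1-C3 and C3-C2, drawn single in the reactant, gain double-bond character. C5-C1 and C2-C10, drawn double in the reactant, become ring bonds of the arene. No structure was relaxed in a solvent model: each such model acts on the gas-phase geometries as they are; all barriers rest on electronic energies from B3LYP-D3(BJ)/def2-SVP; barriers are heights above the reactant at its lowest located minimum. This step has a barrier of 30.9 kcal/mol in the gas phase and one of 30.6 kcal/mol in a conductor-like polarizable continuum model of acetonitrile; that makes a shift of -0.3 kcal/mol. Looking at all 158 counted steps of this class, the shifts centre on a median of -0.7 kcal/mol, with eight of ten inside -1.2 kcal/mol to -0.1 kcal/mol; this step, itself counted, lies within that span. When a further step of the class is taken up, take 0.7 kcal/mol off the value in the gas phase, and the result estimates that step's barrier in the conductor-like model of acetonitrile, plus or minus 0.6 kcal/mol, the span's greatest distance from the median; no error of a continuum model is in that margin, only the spread of the shift; the margin of this class is larger than half of its median shift (0.6 kcal/mol against 0.7 kcal/mol): in eight of ten counted steps the barrier shifts the same way, by -1.2 kcal/mol at one end and -0.1 kcal/mol at the other. Worked through for this step, 30.9 kcal/mol less 0.7 kcal/mol equals 30.2 kcal/mol; the calculation in the conductor-like model of acetonitrile gives 30.6 kcal/mol, a distance of 0.4 kcal/mol, inside the margin; the barrier in the gas phase, left as it is, lies 0.3 kcal/mol from the value computed in the conductor-like model of acetonitrile: nearer than the rule's estimate.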